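In `C[CH2:3][OH:6].C[C:2](C)=[N:7]c1cc(F)cc(F)c1>>C[CH:3]=[O:6].C[CH:2](C)[NH:7]c1cc(F)cc(F)c1`, the bonds to be made are H3-C2 and H6-N7, and the bonds to be broken are H3-C3 and O6-H6.

The step drawn here, read from left to right, is an uncatalysed transfer of two hydrogens from an alcohol to an imine.

What are the two molecules on the left? One is ethanol, `C[CH2:3][OH:6]`. Its carbon C3 carries a methyl group, the oxygen O6 and two hydrogens, one of them H3, and O6 carries H6.

The other is an imine, `C[C:2](C)=[N:7]c1cc(F)cc(F)c1`. Its carbon C2 carries two methyl groups and is double-bonded to N7. The nitrogen N7 carries a benzene ring with a fluorine at each of the two positions meta to the ring carbon bonded to N7.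

What are the two molecules on the right? One is acetaldehyde, `C[CH:3]=[O:6]`, in which C3 carries a methyl group and one hydrogen. The other is an amine, `C[CH:2](C)[NH:7]c1cc(F)cc(F)c1`. In the amine, C2 carries two methyl groups, the former H3 and N7, which makes it the central carbon of an isopropyl group on nitrogen. The nitrogen N7 carries the former H6 and the fluorinated ring.

Where does each hydrogen end up? H3 passes from C3 to C2. H6 passes from O6 to N7.

What becomes of the bonds between the heavy atoms on each side? C3-O6 rises to a double bond. C2-N7 drops to a single bond.

Each reaction energy is taken between the separate, relaxed molecules of the two sides; the two levels differ in how the energy is computed, not in the structures: the geometries are those of B3LYP-D3(BJ)/def2-SVP; electronic energies in the gas phase are used throughout. This step's reaction energy reads -5.7 kcal/mol at M06-2X/def2-TZVP and -6.5 kcal/mol at ωB97M-V/def2-TZVP: a shift of -0.8 kcal/mol. Among the 188 steps counted for this class, the shift has its median at -1.2 kcal/mol; -1.6 kcal/mol to -0.9 kcal/mol holds eight of ten; this step, not one of those counted, lies over that span. Given a further step of the class, the class's rule gives that step's reaction energy at ωB97M-V/def2-TZVP as the one at M06-2X/def2-TZVP less 1.2 kcal/mol, usually to within 0.4 kcal/mol, as far as that span reaches from the median; the margin tells how well the one level can stand in for the other in this class, not how accurate either is. This step by the rule: -5.7 kcal/mol less 1.2 kcal/mol comes to -6.9 kcal/mol, against -6.5 kcal/mol at ωB97M-V/def2-TZVP, a gap of 0.4 kcal/mol, inside the margin; the rule aside, 0.8 kcal/mol separates the value at M06-2X/def2-TZVP from the value at ωB97M-V/def2-TZVP; a step beyond the span's end nearer the median can still lie inside the margin, which is the span's longer side.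

How often such an estimate holds was counted on some computed cases of the class; for further cases it may hold less often.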